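I start with the drawing, `CC/[CH:5]=[CH:2]/[CH2:9][O:1][C:6](C)=[CH2:3]>>CC[C@@H:5]([CH2:3][C:6](C)=[O:1])[CH:2]=[CH2:9]`. O1 links the methylene C9 to C6. C6 carries a methyl group and the terminal methylene C3. On the other side C9 is joined to C2, and C2 is double-bonded to C5, which bears an ethyl group. I count the chain: C3, C6, O1, C9, C2, C5. Six atoms.

What must happen? C3-C5 forms. O1-C9 breaks. C6-O1 rises to a double bond, and so does C9-C2. C3-C6 drops to a single bond, and C2-C5 drops to a single bond too. The product `[CH2:9]=[CH:2][C@@H:5](CC)[CH2:3][C:6](C)=[O:1]` is a methyl ketone with a terminal vinyl group, and C5 is now a stereocentre. At the transition state the reacting atoms form a ring of six atoms, a chair.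

How high would the climb be, judged from the structures alone? The forecaster reasoned that the ethyl group on C5 should add a small penalty at the end where the new bond closes. It thought the ethyl group could take a pseudo-equatorial place in the chair. The barrier was expected to lie close to that of a simple allyl vinyl ether, perhaps slightly above. For the reaction energy, the forecaster argued that a strong carbonyl pi bond would replace a weaker enol ether double bond. It reasoned that the new carbon-carbon sigma bond should be stronger than the carbon-oxygen bond given up. It thought the methyl group on C6 should add a little extra release of energy.

Now I need a convention: unless something else is named, an energy here is an electronic energy at ωB97M-V/def2-TZVP on geometries from B3LYP-D3(BJ)/def2-SVP in the gas phase, and a barrier is counted from the reactant at its lowest located minimum. The saddle point stands at a barrier of 32.3 kcal/mol in electronic energy above the reactant at its lowest located minimum at ωB97M-V/def2-TZVP//B3LYP-D3(BJ)/def2-SVP in the gas phase. On the height of the climb, the blind forecast of 28.0 kcal/mol for the barrier in electronic energy above the reactant at its lowest located minimum at ωB97M-V/def2-TZVP//B3LYP-D3(BJ)/def2-SVP in the gas phase lies 4.3 kcal/mol under the calculated value. The two sides differ by a reaction energy of -18.7 kcal/mol in electronic energy between the separate, relaxed molecules of the two sides at ωB97M-V/def2-TZVP//B3LYP-D3(BJ)/def2-SVP in the gas phase. The blind forecast of -18.0 kcal/mol for the reaction energy in electronic energy between the separate, relaxed molecules of the two sides at ωB97M-V/def2-TZVP//B3LYP-D3(BJ)/def2-SVP in the gas phase lies 0.7 kcal/mol over the calculated value and counts as a hit.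

I keep the geometries and change the level. The barrier in electronic energy above the reactant at its lowest located minimum in the gas phase, always with the saddle point and the minima on both sides as optimised at B3LYP-D3(BJ)/def2-SVP, comes to 27.0 kcal/mol at B3LYP-D3(BJ)/def2-SVP, 29.2 kcal/mol at B3LYP/6-31G(d), 32.0 kcal/mol at M06-2X/6-311+G(d,p) and 32.3 kcal/mol at ωB97M-V/def2-TZVP. Against the geometry's own level, in electronic energy in the gas phase, the change from B3LYP-D3(BJ)/def2-SVP to B3LYP/6-31G(d)//B3LYP-D3(BJ)/def2-SVP raises the barrier, counted from the reactant at its lowest located minimum, by 2.2 kcal/mol. Likewise, in electronic energy in the gas phase, the change from B3LYP-D3(BJ)/def2-SVP to M06-2X/6-311+G(d,p)//B3LYP-D3(BJ)/def2-SVP raises the barrier, counted from the reactant at its lowest located minimum, by 5.0 kcal/mol.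

The medium comes at the end. For acetonitrile, going from the gas phase to a conductor-like polarizable continuum model of acetonitrile at B3LYP-D3(BJ)/def2-SVP, in electronic energy, lowers the barrier, counted from the reactant at its lowest located minimum, by 1.6 kcal/mol. With the other model, going from the gas phase to the SMD (solvation model based on density) continuum model of acetonitrile at B3LYP-D3(BJ)/def2-SVP, in electronic energy, moves the barrier, counted from the reactant at its lowest located minimum, by 0.9 kcal/mol, which counts as about the same. For toluene, going from the gas phase to a conductor-like polarizable continuum model of toluene at B3LYP-D3(BJ)/def2-SVP, in electronic energy, moves the barrier, counted from the reactant at its lowest located minimum, by 0.8 kcal/mol, which counts as about the same. Finally, going from the gas phase to the SMD (solvation model based on density) continuum model of toluene at B3LYP-D3(BJ)/def2-SVP, in electronic energy, moves the barrier, counted from the reactant at its lowest located minimum, by 0.3 kcal/mol, which counts as about the same.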